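The forecaster could see the drawn structures and the bonds that change, and it could see no number of any kind. The reaction as drawn is `FC(F)[CH2:8][OH:5].CC(C)OC[CH:4]=[O:3]>>FC(F)[CH:8]=[O:5].CC(C)OC[CH2:4][OH:3]`.

On the left, H8 is bonded to C8 and H5 to O5, while C4 carries a double bond to O3. Two new bonds must form, H8-C4 and H5-O3, and two must break, H8-C8 and O5-H5. In the same step, C8-O5 gains double-bond character and C4-O3 drops to a single bond. Two fluorine atoms stand on the carbon joined to C8, and an ether oxygen stands on the carbon joined to C4. The step drawn here, read from left to right, is an uncatalysed transfer of two hydrogens from an alcohol to a carbonyl group. Partner A is `[OH:5][CH2:8]C(F)F`, which bears H5, O5, H8 and C8, and partner B is `CC(C)OC[CH:4]=[O:3]`, which bears O3 and C4.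

What barrier should such a step have? The forecaster reasoned that no catalyst, base or metal would be there to help. It expected H8 to be a poor hydride beside the two fluorines, and it expected the carbonyl group at C4 to be only modestly activated. The forecaster also expected a further cost in free energy from bringing two molecules into a tight cyclic arrangement. The forecaster concluded that these costs would lead to one firm figure for the barrier.

Where should the saddle point lie along the path? The forecaster reasoned that two fluorines beside the new carbonyl group would destabilise the product aldehyde. It concluded that the reaction should run somewhat uphill, and that the saddle point should therefore be late. It expected H8 to stand closer to C4 than to C8, and it guessed a length for each of those two bonds.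

How high is the climb in the calculation? Unless something else is named, barriers are counted from the separated molecules and given in free energy (low modes after Grimme, 1 M), in the gas phase, at ωB97M-V/def2-TZVP//B3LYP-D3(BJ)/def2-SVP. The first figure to look at is a barrier of 18.9 kcal/mol above the separated molecules, in electronic energy at B3LYP-D3(BJ)/def2-SVP in the gas phase. Next comes a barrier of 39.1 kcal/mol above the separated molecules, in free energy (low modes after Grimme, 1 M) at ωB97M-V/def2-TZVP//B3LYP-D3(BJ)/def2-SVP in the gas phase. The blind forecast of 44.0 kcal/mol for the barrier in free energy (low modes after Grimme, 1 M) above the separated molecules at ωB97M-V/def2-TZVP//B3LYP-D3(BJ)/def2-SVP in the gas phase came out 4.9 kcal/mol too high.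

What does it cost to bring the two molecules into shape? The electronic distortion energy of partner A at B3LYP-D3(BJ)/def2-SVP in the gas phase, 57.6 kcal/mol, is larger than that of partner B, 15.6 kcal/mol. Set against that cost stands an electronic interaction energy of -54.4 kcal/mol between the two distorted partners at the transition state at B3LYP-D3(BJ)/def2-SVP in the gas phase.

Now the path of H8 across the gap between the two carbons. The alcohol carbon begins with H8-C8 at 1.10 Å at the reactant end of the path. The optimised transition state has H8-C8 at 1.34 Å at the transition state. The forecast of 1.42 Å for H8-C8 came out 0.08 Å too long, which counts as a hit.

On the receiving carbon, the path ends with H8-C4 at 1.11 Å at the product end of the path. The same saddle structure, read at the transition state, has H8-C4 at 1.35 Å at the transition state. The forecast of 1.32 Å for H8-C4 came out 0.03 Å too short, which counts as a hit.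

The other hydrogen, H5, passes between the two oxygens. Its path runs from O5-H5 at 0.97 Å at the reactant end of the path to H5-O3 at 0.97 Å at the product end of the path. The computed structure in between holds O5-H5 at 1.26 Å at the transition state and H5-O3 at 1.13 Å.

Where does the charge go on the way up? Here, by bond order is meant the Wiberg bond order in the IAO basis, by charge the IAO charge, at B3LYP-D3(BJ)/def2-SVP. Partner A has given up 0.17 e of charge at the transition state, and partner B has taken up 0.17 e of charge at the transition state. The alcohol carbon starts from a charge of -0.06 e on C8 at the reactant end of the path and reaches a charge of 0.10 e on C8 at the transition state. The carbonyl carbon starts out with a charge of 0.29 e on C4 at the reactant end of the path and arrives at a charge of 0.15 e on C4 at the transition state. Between the frontier orbitals, the gap from the HOMO of partner B to the LUMO of partner A at B3LYP-D3(BJ)/def2-SVP, 8.1 eV, is larger than the gap from the HOMO of partner A to the LUMO of partner B at B3LYP-D3(BJ)/def2-SVP, 7.0 eV.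

How far has each bond come at the top of the climb? The two carbon-oxygen bonds show C8-O5 with a bond order of 1.35 at the transition state and C4-O3 with a bond order of 1.29. For the bonds of H8, H8-C4 stands at 49% of its change in bond order, and H8-C8 stands at 50% of its change in bond order. At the transition state, H8-C8 and H8-C4 are about equally far along. For the bonds of H5, H5-O3 stands at 56% of its change in bond order at the transition state, and O5-H5 stands at 56% of its change in bond order. At the transition state, H5-O3 and O5-H5 are about equally far along. The four forming and breaking bonds have made 53% of their change in bond order on average at the transition state. The blind forecast that the transition state would be late does not hold: the saddle point is central.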